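`C[CH:9]=[CH2:2].CN(O)[CH:3](N)[OH:8]`

Bonds to make and break: C9-H3 forms, C2-H8 forms, H3-C3 breaks, H8-O8 breaks. On top of those four, C3-O8 rises to a double bond and C9-C2 drops to a single bond. Reading the drawings, `CN(O)[CH:3](N)[OH:8]` hands over two hydrogens, H3 from C3 and H8 from O8, and `[CH2:2]=[CH:9]C` takes them on its two alkene carbons, C9 and C2. The products are `CN(O)[C:3](N)=[O:8]` and `C[CH2:9][CH3:2]`. The methyl group on C9 and the two nitrogen groups on C3 stay as drawn.

At the saddle point of this step the reacting atoms form a ring of six atoms: C9, H3, C3, O8, H8 and C2. That saddle point and the minima on both sides were optimised at B3LYP-D3(BJ)/def2-SVP. The other two levels in these notes, M06-2X/def2-TZVP and ωB97M-V/def2-TZVP, are single points on those geometries.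

Questions for later me: how high is the barrier at the level of the geometry? What do the two single points give for the same saddle point? What is the reaction energy at each level? And how far does each single-point barrier stand from the geometry's own number?

Convention for these notes: the level is B3LYP-D3(BJ)/def2-SVP in the gas phase and the energies are given in electronic energy, unless something else is named; a barrier is counted from the separated molecules. Starting with the level of the geometry, the calculation finds a barrier in electronic energy above the separated molecules at B3LYP-D3(BJ)/def2-SVP in the gas phase that comes to 25.5 kcal/mol. The first of the single points gives a barrier in electronic energy above the separated molecules at M06-2X/def2-TZVP//B3LYP-D3(BJ)/def2-SVP in the gas phase that comes to 36.2 kcal/mol. The second single point, on the same structures, yields a barrier in electronic energy above the separated molecules at ωB97M-V/def2-TZVP//B3LYP-D3(BJ)/def2-SVP in the gas phase that comes to 35.8 kcal/mol.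

Now the reaction energies, with the levels in the same order. For the level of the geometry, the calculation has a -39.3 kcal/mol reaction energy in electronic energy between the separate, relaxed molecules of the two sides at B3LYP-D3(BJ)/def2-SVP in the gas phase. The first single point brings a -33.3 kcal/mol reaction energy in electronic energy between the separate, relaxed molecules of the two sides at M06-2X/def2-TZVP//B3LYP-D3(BJ)/def2-SVP in the gas phase. The second one brings a -34.6 kcal/mol reaction energy in electronic energy between the separate, relaxed molecules of the two sides at ωB97M-V/def2-TZVP//B3LYP-D3(BJ)/def2-SVP in the gas phase.

Last, back to the barrier, to write down the gap between each single point and the geometry's own level. Going from B3LYP-D3(BJ)/def2-SVP to M06-2X/def2-TZVP//B3LYP-D3(BJ)/def2-SVP, in electronic energy in the gas phase, raises the barrier, counted from the separated molecules, by 10.7 kcal/mol. For the second single point, going from B3LYP-D3(BJ)/def2-SVP to ωB97M-V/def2-TZVP//B3LYP-D3(BJ)/def2-SVP, in electronic energy in the gas phase, raises the barrier, counted from the separated molecules, by 10.3 kcal/mol.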